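Which bonds change in this step, and what margin do I keep on the barrier of a further step like it?

Read the groups off the drawing, `[H]/N=[C:1](/C)[C:4](=C)/[N:5]=[N:6]/N>>[H]/N=[C:1](/C)[N:6](N)[N:5]=[C:4]=C`: C1 carries a methyl group and a doubly bonded imine nitrogen with its hydrogen, and its neighbour C4 carries a methylene end.

The bonds that change in this step: a carbon-nitrogen bond forms, a carbon-carbon bond breaks, a carbon-nitrogen single bond becomes a double bond and a nitrogen-nitrogen double bond becomes a single bond; the members of its class, steps that start from one molecule, drawn from a public data set and recomputed here, share this pattern. In the steps of one class the same bonds change and the same ones share an atom; the members have at most 10 non-hydrogen atoms.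

The reactant is one open molecule in which the four reacting atoms lie in a chain: C1 is bonded to C4, C4 to N5, and N5 to N6 by a double bond. N6, at the other end of that chain from C1, carries an amino group, and N5 carries no group of its own. The new bond joins the two ends of the chain: C1-N6 forms and C4-C1 breaks. C4-N5 rises to a double bond and N5-N6 drops to a single bond. At the saddle point C1, C4, N5 and N6 form a ring of four atoms. New in the product are the bond from C1 to N6 and the double bond from C4 to N5: C1 now bears N6 where it bore C4, N6 bears C1, N5 and the amino group, and C4 bears two double bonds, one to N5 and one to the methylene end.

In this class one molecule passes through the saddle point; its barriers here are measured from the minimum at the reactant end of the path, at B3LYP-D3(BJ)/def2-SVP, on that level's own geometries and harmonic frequencies, the gas ideal at 1 atm, 298.15 K. To reach a free energy of activation the electronic barrier is corrected for zero-point energy, for thermal enthalpy and, through minus the temperature times its change, for entropy. In electronic energy the barrier is 76.9 kcal/mol, in free energy 74.2 kcal/mol: this step's correction comes to -2.7 kcal/mol. 31 of this class's steps give a median correction of -1.6 kcal/mol; their middle four fifths span -2.7 kcal/mol to -0.6 kcal/mol; the step told here lies at the lower end of that range. With 1.6 kcal/mol taken off, the electronic barrier met the barrier in free energy within 1.1 kcal/mol in at least four of five counted steps; the same serves for a further step of the class. Applied here the rule yields 75.3 kcal/mol, the calculation 74.2 kcal/mol; that leaves 1.1 kcal/mol, which is inside the margin.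

How often such an estimate holds was counted on some computed cases of the class; for further cases it may hold less often.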